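`[H]/[N:2]=[C:5](\[C:9]#[C:4][NH2:8])[CH:6]=C`

Student: If a paper quotes one barrier for this rearrangement, what do other levels of theory give for the same saddle point?

Tutor: Start with the bonds. C6-C9 forms and C5-C6 breaks, and that is the whole of the drawn bond-making and bond-breaking. Look at the reactant, `[H]/[N:2]=[C:5](\[C:9]#[C:4][NH2:8])[CH:6]=C`. C5 is the imine carbon: it carries N2, the vinyl group through C6, and the alkyne carbon C9. C9 is triply bonded to C4, and C4 bears the amino nitrogen N8. In the product, `C=[CH:6][C:9]([C-:4]=[NH2+:8])=[C:5]=[NH:2]`, the vinyl group sits on C9. So C6 has moved from C5 to the neighbouring atom C9, and at the saddle point the reacting atoms C5, C6 and C9 form a ring of three atoms. The drawing of the product also places a formal negative charge on C4 and a formal positive charge on N8, with N8-C4 now drawn double, where it rises to a double bond, while C4-C9 drops from a triple to a single bond. C5, freed of C6, is drawn with double bonds to both C9 and N2.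

Now the bookkeeping for the energies: the level is B3LYP-D3(BJ)/def2-SVP in the gas phase and the energies are given in electronic energy, unless something else is named; a barrier is counted from the minimum at the reactant end of the path. The saddle point and the minima on both sides of it were optimised there, and every other level is a single point on those structures.

How high is the barrier for this vinyl shift, and what does each level make of it? For the barriers, keeping the structures of the saddle point and of the minima on both sides as B3LYP-D3(BJ)/def2-SVP gave them, the barrier in electronic energy above the minimum at the reactant end of the path in the gas phase is 58.2 kcal/mol at B3LYP-D3(BJ)/def2-SVP, 59.1 kcal/mol at B3LYP/def2-SVP and 60.4 kcal/mol at M06-2X/def2-TZVP.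

What about the energy between the two ends of the path? The geometry's own level yields a reaction energy in electronic energy between the minima at the two ends of the path at B3LYP-D3(BJ)/def2-SVP in the gas phase that comes to 19.9 kcal/mol. With the dispersion term left out we have a reaction energy in electronic energy between the minima at the two ends of the path at B3LYP/def2-SVP//B3LYP-D3(BJ)/def2-SVP in the gas phase that comes to 20.7 kcal/mol. The third level returns a reaction energy in electronic energy between the minima at the two ends of the path at M06-2X/def2-TZVP//B3LYP-D3(BJ)/def2-SVP in the gas phase that comes to 21.0 kcal/mol.

Last come the shifts of the barrier, in the same order of levels. For the dispersion term, at B3LYP-D3(BJ)/def2-SVP, in electronic energy, the D3(BJ) dispersion term moves the barrier, counted from the minimum at the reactant end of the path, by 0.9 kcal/mol, which counts as about the same. For the third level, set against B3LYP-D3(BJ)/def2-SVP, M06-2X/def2-TZVP//B3LYP-D3(BJ)/def2-SVP raises the barrier, counted from the minimum at the reactant end of the path, by 2.2 kcal/mol, both in electronic energy in the gas phase.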